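Which bonds have to be made and broken in `COC(=O)c1ccc([C@H:7]([CH3:8])[O:3][C:6](C)=[O:4])cc1>>COC(=O)c1ccc([CH:7]=[CH2:8])cc1.C[C:6](=[O:3])[OH:4]`, and how high is the barrier of this step?

The bond to be made is H8-O4, and the two bonds to be broken are H8-C8 and C7-O3. As drawn, from left to right, this step is an ester pyrolysis (syn elimination of an acid from a carboxylic or carbonic ester). The reactant `COC(=O)c1ccc([C@H:7]([CH3:8])[O:3][C:6](C)=[O:4])cc1` is built on a benzene ring, a ring of six carbons with two groups standing opposite each other. One group is a methyl ester, and it is drawn the same on both sides of the arrow. The other group is attached through C7, a stereocentre that bears one hydrogen, the benzene ring, the methyl carbon C8 and the oxygen O3. C8 bears three hydrogens, and H8 is one of them. O3 links C7 to C6, the carbonyl carbon of an acetate group, and C6 also bears a methyl group and the doubly bonded O4. H8 and O4 belong to the same molecule, so this step has a single reactant. At the saddle point the reacting atoms form a ring of six atoms: C7, C8, H8, O4, C6 and O3.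

Two molecules come out of the step. In `[CH2:8]=[CH:7]c1ccc(C(=O)OC)cc1`, C8-C7 rises to a double bond, a new vinyl group on the benzene ring, where C7 now bears one hydrogen and C8 two. In `C[C:6](=[O:3])[OH:4]`, which is acetic acid, O3-C6 rises to a double bond, C6-O4 drops to a single bond, and O4 bears the former H8.

The geometries come from B3LYP-D3(BJ)/def2-SVP; the barriers, electronic energies in the gas phase, count from the reactant at its lowest located minimum. From B3LYP/def2-SVP to B3LYP-D3(BJ)/def2-SVP this step's barrier goes from 44.2 kcal/mol to 43.9 kcal/mol: by -0.3 kcal/mol. Among the 95 steps of its class computed alike the median move is -0.2 kcal/mol; between -1.1 kcal/mol and +0.7 kcal/mol lie eight of ten: this step lies inside that span. A small median move, -0.2 kcal/mol: what counts on a next step of this class computed alike is the allowance, 0.9 kcal/mol around the barrier at B3LYP/def2-SVP with the median added: it held in eight of ten or more of these steps. For this step too the sum came within the allowance: 44.0 kcal/mol, 0.1 kcal/mol from its barrier at B3LYP-D3(BJ)/def2-SVP; taken as it is, the barrier at B3LYP/def2-SVP misses that at B3LYP-D3(BJ)/def2-SVP by 0.3 kcal/mol; this step is itself among the 95 steps counted.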